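Each of the two ketenes carries one substituent on its terminal carbon: a chlorine atom in `O=C=CCl` and a trifluoromethyl group in `O=C=CC(F)(F)F`. The reaction as drawn is `ClC=[C:6]=[O:4].O=[C:2]=[CH:1]C(F)(F)F>>O=[C:2]1[O:4]/[C:6](=C\Cl)[C@H:1]1C(F)(F)F`. The step drawn here, read from left to right, is a [2+2] cycloaddition of two ketenes to a 4-alkylidene beta-lactone (the diketene type). In the chlorine-bearing ketene the labelled atoms are the central carbon C6 and its oxygen O4; the terminal carbon, which carries chlorine and one hydrogen, stays unlabelled and takes no new bond. In the other ketene the labelled atoms are the central carbon C2 and the terminal carbon C1, which carries the trifluoromethyl group and one hydrogen; the oxygen on C2 stays unlabelled and also takes no new bond. Thus the trifluoromethyl group sits directly on the reacting atom C1, whereas the chlorine sits one atom away from the reacting atom C6, on the carbon double-bonded to it. Two bonds form. C1-C6 forms between the terminal carbon of the trifluoromethyl-bearing ketene and the central carbon of the chlorine-bearing ketene. C2-O4 forms between the central carbon of the trifluoromethyl-bearing ketene and the oxygen of the chlorine-bearing ketene. C1-C2 drops to a single bond, and C6-O4 drops to a single bond. Each of C1-C2 and C6-O4 stays in the product as a ring bond. The product `O=[C:2]1[O:4]/[C:6](=C\Cl)[C@H:1]1C(F)(F)F` holds a four-membered ring of one oxygen and three carbons. Its ring runs C2, O4, C6, C1 and back to C2. C2 keeps its unlabelled oxygen as a carbonyl group, so the ring is a lactone, and O4 is now the ring oxygen between C2 and C6. C6 keeps its double bond to the chlorine-bearing carbon, which now lies outside the ring and still carries chlorine and one hydrogen; this double bond is drawn with a defined geometry. C1 ends as a ring carbon bonded to C2, C6, the trifluoromethyl group and one hydrogen, and it is drawn as a stereocentre with one configuration. At B3LYP-D3(BJ)/def2-SVP in the gas phase: electronic energies, counted from the complex of the two partners; a bond's progress is the share made of its change in Wiberg bond order between the path's two ends. This step's barrier is 24.3 kcal/mol and its reaction energy -27.3 kcal/mol. At the saddle point C1-C6 measures 1.69 Å (bond order 0.67) and C2-O4 measures 2.43 Å (bond order 0.14). There the two forming bonds have come 41% of their way on the mean; in its class, 251 steps computed alike, the median is 33% and eight of ten lie between 26% and 44%: this step lies inside that span. Of these steps the half with a reaction energy of -30.8 kcal/mol or under has its saddle points at a median of 28%, the other half at 39%: in this class the bonds have come less far at the saddle points of the more downhill steps; this step is of the less downhill half. Three classes, computed alike and ordered by their median reaction energies, each with that median and, behind it, the median of how far the bonds have come at its saddle points: a 1,3-dipolar cycloaddition of a nitrone to an alkyne, 223 steps: -43.3 kcal/mol, 31%; this step's class, 251 steps: -30.8 kcal/mol, 33%; an azide-tetrazole ring closure, 382 steps: +0.9 kcal/mol, 36%. In 97 of every 100 steps of this step's class the bond that stands in C1-C6's place is further along at the saddle point than the one in C2-O4's, in 0 the other way round; in 3 the two are level or no call can be made; in this step C1-C6 is the further along. On a next step of this step's class allow for 11 points to either side of the class's median: eight of ten or more of its steps lie within that; less far the more downhill that next step is. At the more reliable ωB97M-V/def2-TZVP the median reaction energy for the azide-tetrazole ring closure would be about -5 kcal/mol in place of +0.9 kcal/mol, so over half of the steps counted for it are downhill, not uphill.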